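`N[C-:4](N)[NH+:3]=[CH2:6].C[CH2:9]C`

Which groups sit at the reacting atoms? Two amino groups sit on C4, which carries a formal negative charge and is bonded to N3. N3 carries a formal positive charge, one hydrogen and a double bond to the methylene end C6. The partner is propane: C9 is its middle carbon, bearing two methyl groups and two hydrogens, one of them H9. The reaction as drawn is `N[C-:4](N)[NH+:3]=[CH2:6].C[CH2:9]C>>C[CH:9](C)[CH2:6][NH:3][CH:4](N)N`.

The steps of one class all share one pattern of changing bonds between the same elements; in this step a carbon-carbon bond forms, a carbon-hydrogen bond forms, a carbon-hydrogen bond breaks and a carbon-nitrogen double bond becomes a single bond; the members are steps that start from two molecules, taken from a public data set and computed anew. Of a structure only the changing bonds, and which of them have an atom in common, decide on membership; 9 non-hydrogen atoms is the largest member's size.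

Which bonds change, and between which atoms? C9-H9 breaks, and H9 passes to C4, where the new bond C4-H9 forms. C9-C6 forms as well, joining the middle carbon of propane to the methylene end. C6-N3 drops to a single bond.

What do the reacting atoms make at the saddle point? C4, N3, C6, C9 and H9 form a ring of five atoms.

What is new in the product? C4 now bears the former H9 beside its two amino groups and N3. C6 is a methylene group between N3 and C9, and C9 bears one hydrogen beside its two methyl groups. The product carries no formal charge.

The geometries come from B3LYP-D3(BJ)/def2-SVP; the barriers, electronic energies in the gas phase, count from the separated molecules. This step's barrier is 38.0 kcal/mol at M06-2X/def2-TZVP and 36.6 kcal/mol at ωB97M-V/def2-TZVP: it moves by -1.4 kcal/mol. The class's own record, 54 steps computed alike: a median move of -1.4 kcal/mol, eight of ten from -2.1 kcal/mol to -0.5 kcal/mol: this step lies inside that span. The barrier at ωB97M-V/def2-TZVP of a next step computed alike is estimated by its barrier at M06-2X/def2-TZVP with the class's median added, give or take 0.9 kcal/mol: it held in eight of ten or more of these steps. Taken as it is, this step's barrier at M06-2X/def2-TZVP misses the one at ωB97M-V/def2-TZVP by 1.4 kcal/mol; once the median is added the distance is 0.0 kcal/mol (the sum: 36.6 kcal/mol): within the allowance. The 54 steps counted include this step.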